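In `CC(C)O/[C:5](=[CH:10]/[CH-:9][N+:8](C)=[CH2:6])[CH3:4]>>CC(C)O[C:5](/[CH:10]=[CH:9]\[N:8](C)[CH3:6])=[CH2:4]`, the bond H4-C6 has to form and the bond H4-C4 has to break. The step drawn here, read from left to right, is a [1,6] shift of hydrogen from a methyl group, cis to the dipole on the far carbon of the vinyl group, to the methylene end of a vinyl azomethine ylide, giving an N-methyl-1-aminodiene.

What else must change between the two ends? The chain from C4 through C5, C10, C9 and N8 to C6 holds six atoms, and H4 moves from one end of it to the other. C4-C5 rises to a double bond, and C10-C9 rises to a double bond. C5-C10 drops to a single bond, and N8-C6 drops to a single bond. The reactant carries a formal positive charge on N8 and a formal negative charge on C9; the product, with its methyl group on N8 and its isopropoxy group on C5, carries neither.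

How high is the saddle point between these two ends? Unless something else is named, barriers are counted from the minimum at the reactant end of the path and given in electronic energy, in the gas phase, at ωB97M-V/def2-TZVP//B3LYP-D3(BJ)/def2-SVP. On that footing the step has a barrier of 7.2 kcal/mol at ωB97M-V/def2-TZVP//B3LYP-D3(BJ)/def2-SVP in the gas phase, in electronic energy, above the minimum at the reactant end of the path.

Which other numbers can the same saddle point carry when only the kind of energy changes? Zero-point energy enters first, and the step then has a barrier of 5.3 kcal/mol at ωB97M-V/def2-TZVP//B3LYP-D3(BJ)/def2-SVP in the gas phase, in electronic energy with zero-point energy, above the minimum at the reactant end of the path. Enthalpy comes next, with a barrier of 4.6 kcal/mol at ωB97M-V/def2-TZVP//B3LYP-D3(BJ)/def2-SVP in the gas phase, in enthalpy, above the minimum at the reactant end of the path. Free energy places the saddle point at a barrier of 5.9 kcal/mol at ωB97M-V/def2-TZVP//B3LYP-D3(BJ)/def2-SVP in the gas phase, in free energy (harmonic, 1 atm), above the minimum at the reactant end of the path.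

What happens to the soft vibrations? The treatment of low modes after Grimme gives each vibration an entropy between that of a harmonic oscillator and that of a free rotor, nearer the rotor the softer the vibration, while zero-point energy and enthalpy stay harmonic. With that treatment the step has a barrier of 5.9 kcal/mol at ωB97M-V/def2-TZVP//B3LYP-D3(BJ)/def2-SVP in the gas phase, in free energy (low modes after Grimme, 1 atm), above the minimum at the reactant end of the path.

And the standard state? The harmonic treatment on the other standard state gives a barrier of 5.9 kcal/mol at ωB97M-V/def2-TZVP//B3LYP-D3(BJ)/def2-SVP in the gas phase, in free energy (harmonic, 1 M), above the minimum at the reactant end of the path. The treatment after Grimme on that standard state gives a barrier of 5.9 kcal/mol at ωB97M-V/def2-TZVP//B3LYP-D3(BJ)/def2-SVP in the gas phase, in free energy (low modes after Grimme, 1 M), above the minimum at the reactant end of the path.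

What does the method do, with the geometries left as they are? Level after level on the same structures (the saddle point and the minima on both sides, from B3LYP-D3(BJ)/def2-SVP), the barrier in electronic energy above the minimum at the reactant end of the path in the gas phase reads 4.0 kcal/mol at B3LYP-D3(BJ)/def2-SVP, 4.2 kcal/mol at B3LYP/6-31G(d), 2.6 kcal/mol at PBE0-D3(BJ)/def2-SVP, 6.0 kcal/mol at ωB97X-D/6-311+G(d,p) and 7.2 kcal/mol at ωB97M-V/def2-TZVP. Set against the geometry's own level, the older basis set comes first: in electronic energy in the gas phase, the change from B3LYP-D3(BJ)/def2-SVP to B3LYP/6-31G(d)//B3LYP-D3(BJ)/def2-SVP moves the barrier, counted from the minimum at the reactant end of the path, by 0.2 kcal/mol: the two values count as about the same (this shift includes the effect of dropping the dispersion correction). Next, in electronic energy in the gas phase, the change from B3LYP-D3(BJ)/def2-SVP to PBE0-D3(BJ)/def2-SVP//B3LYP-D3(BJ)/def2-SVP lowers the barrier, counted from the minimum at the reactant end of the path, by 1.4 kcal/mol. Then, in electronic energy in the gas phase, the change from B3LYP-D3(BJ)/def2-SVP to ωB97X-D/6-311+G(d,p)//B3LYP-D3(BJ)/def2-SVP raises the barrier, counted from the minimum at the reactant end of the path, by 2.0 kcal/mol.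

Where does the step lead? The path comes out with a reaction energy of -21.8 kcal/mol at B3LYP-D3(BJ)/def2-SVP in the gas phase, in electronic energy, between the minima at the two ends of the path. The step closes with a reaction energy of -25.1 kcal/mol at ωB97M-V/def2-TZVP//B3LYP-D3(BJ)/def2-SVP in the gas phase, in electronic energy, between the minima at the two ends of the path.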